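`Br[C:6]([CH:7]=[CH2:3])=[CH2:4].COC(=O)[C:2](CO)=[CH2:8]`

How high is the barrier when the diene `C=CC(=C)Br` adds to four dienophiles that differ in the group on C2, and what else changes from member to member?

The diene carries one bromine, as `Br[C:6]([CH:7]=[CH2:3])=[CH2:4]` makes plain: C6 holds that bromine and the methylene end C4, and its neighbour C7 holds the methylene end C3. The dienophile of the hydroxymethyl member is `COC(=O)[C:2](CO)=[CH2:8]`: C2 bears the ester group and the hydroxymethyl group, and it is double-bonded to C8, a methylene end. The other three dienophiles keep the ester group on C2 and the methylene end C8, and put a halogen in place of the hydroxymethyl group: `COC(=O)[C:2](Br)=[CH2:8]` for the bromo member, `COC(=O)[C:2](F)=[CH2:8]` for the fluoro member and `COC(=O)[C:2](Cl)=[CH2:8]` for the chloro member. So the position that varies sits directly on a reacting atom. The members fall into two groups as drawn: in three of them a halogen atom is bonded to C2, and in one a carbon atom is bonded there, which carries the hydroxyl group.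

All four share one reaction, written out for the hydroxymethyl member as `Br[C:6]([CH:7]=[CH2:3])=[CH2:4].COC(=O)[C:2](CO)=[CH2:8]>>COC(=O)[C@@:2]1(CO)[CH2:3][CH:7]=[C:6](Br)[CH2:4][CH2:8]1`. Two bonds form, C3-C2 and C4-C8, and none breaks. The reacting atoms form a ring of six atoms at the transition state. C7-C6 rises to a double bond, while C3-C7, C6-C4 and C2-C8 each drop to a single bond. The product `COC(=O)[C@@:2]1(CO)[CH2:3][CH:7]=[C:6](Br)[CH2:4][CH2:8]1` is a six-membered ring. It has its double bond between C6 and C7, with the diene's bromine on C6, and C2 now holds the ester group, the varied group and two ring bonds.

The forecaster reasoned that the group would act by how strongly it pulled electron density from the C2-C8 double bond and by how much room it left at the forming C3-C2 bond. Withdrawal of density should speed the reaction, and all three halogens should help in this way. Fluorine should withdraw most strongly through its bond to C2, but the forecaster reasoned that its lone pairs would push density back into the double bond. Chlorine and bromine should withdraw less and donate back much less, and they should also touch the developing ring with soft attractive contacts. Bromine should be the most polarizable of the three, so the forecaster expected that it would give the lowest barrier, with chlorine next and fluorine above them. The hydroxymethyl group was thought to donate weakly and to leave the dienophile less electron-poor. The forecaster argued that this group would also get in the way of C3 as it approached C2. The forecaster expected that both effects would raise the barrier and that this member would have the highest of the four.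

For the numbers that come now, what follows is electronic energy at ωB97M-V/def2-TZVP on geometries from B3LYP-D3(BJ)/def2-SVP in the gas phase wherever nothing else is named, with each barrier counted from the separated molecules. As for the sequence of the four barriers, the blind forecast that the barriers would rise in the order the bromo member, the chloro member, the fluoro member and the hydroxymethyl member does not hold: in rising order of the barrier in electronic energy above the separated molecules at ωB97M-V/def2-TZVP//B3LYP-D3(BJ)/def2-SVP in the gas phase: the bromo member, 17.0 kcal/mol, and the hydroxymethyl member, 17.1 kcal/mol, and the chloro member, 17.4 kcal/mol, about the same; the fluoro member, 18.6 kcal/mol. The series spans a range of 1.6 kcal/mol between the lowest and the highest value of the barrier in electronic energy above the separated molecules at ωB97M-V/def2-TZVP//B3LYP-D3(BJ)/def2-SVP in the gas phase in the series.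

A second set of barriers stands beside these, with a range of 2.9 kcal/mol between the lowest and the highest value of the barrier in electronic energy above the separated molecules at B3LYP-D3(BJ)/def2-SVP in the gas phase in the series. Among them stand a barrier for the hydroxymethyl member of 8.7 kcal/mol in electronic energy above the separated molecules at B3LYP-D3(BJ)/def2-SVP in the gas phase and a barrier for the bromo member of 9.7 kcal/mol in electronic energy above the separated molecules at B3LYP-D3(BJ)/def2-SVP in the gas phase. The remaining two are a barrier for the fluoro member of 11.6 kcal/mol in electronic energy above the separated molecules at B3LYP-D3(BJ)/def2-SVP in the gas phase and a barrier for the chloro member of 9.9 kcal/mol in electronic energy above the separated molecules at B3LYP-D3(BJ)/def2-SVP in the gas phase.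

Which other quantity changes from member to member along with the barrier? The reaction energy is the first to ask about. In rising order of the reaction energy in electronic energy between the separate, relaxed molecules of the two sides at ωB97M-V/def2-TZVP//B3LYP-D3(BJ)/def2-SVP in the gas phase: the bromo member, -51.1 kcal/mol, and the fluoro member, -50.6 kcal/mol, and the chloro member, -50.2 kcal/mol, about the same; the hydroxymethyl member, -49.0 kcal/mol.

For the transition state itself, the charges are IAO charges and the bond orders are of Wiberg's kind, in the IAO basis, at B3LYP-D3(BJ)/def2-SVP. How far has each new bond come? The transition state is early in all four members. C3-C2 has made 23% of its change in bond order at the transition state of the hydroxymethyl member, while C4-C8 has made 43% of its change in bond order. The bromo member has its own pair of values: C3-C2 has made 20% of its change in bond order at the transition state of the bromo member, and C4-C8 has made 48% of its change in bond order. Next comes the fluoro member, where C3-C2 has made 24% of its change in bond order at the transition state of the fluoro member, and C4-C8 has made 44% of its change in bond order. In the step of the chloro member, C3-C2 has made 21% of its change in bond order at the transition state of the chloro member, and C4-C8 has made 48% of its change in bond order.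

Now the charges, beginning with the two carbons of the dienophile's double bond. In rising order of the charge on C2 at the transition state: the bromo member, -0.13 e; the chloro member, -0.08 e, and the hydroxymethyl member, -0.08 e, about the same; the fluoro member, 0.23 e. On the methylene end of that double bond, in rising order of the charge on C8 at the transition state: the fluoro member, -0.28 e; the bromo member, -0.24 e, and the chloro member, -0.24 e, and the hydroxymethyl member, -0.24 e, about the same. The diene's methylene ends carry -0.24 e on C3 at the transition state of the hydroxymethyl member and -0.25 e on C4. The bromo member carries -0.25 e on C3 at the transition state of the bromo member and -0.25 e on C4. The chloro member has -0.25 e on C3 at the transition state of the chloro member and -0.25 e on C4. The fluoro member, for its part, has -0.26 e on C3 at the transition state of the fluoro member and -0.25 e on C4.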